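Let us put `N[NH:4][C:3](=O)[O:7][CH3:8]` on the board and read what sits where. C3 is a carbonyl carbon that carries three neighbours: its carbonyl oxygen, the ester oxygen O7 and the nitrogen N4. O7 bears the methyl carbon C8. N4 bears one hydrogen and a terminal amino group. The products are `N[NH:4][CH3:8]` and `O=[C:3]=[O:7]`. Setting the two sides next to each other, C8-N4 forms, C8-O7 breaks and N4-C3 breaks. The reacting atoms N4, C3, O7 and C8 make a ring of four atoms at the transition state.

What would one say from the drawing alone? The forecaster pictured the methyl carbon bridging oxygen and nitrogen inside that small ring. It reasoned that the nitrogen lone pair would have to reach the methyl carbon while the oxygen leaves at an angle that is not linear, and it expected such a methyl shift to be costly. The forecaster thought that the terminal amino group would help N4 as a nucleophile somewhat. It expected the methyl group to sit roughly between its two partners. The forecaster argued that N4-C3 should be well stretched, because the carbonyl carbon would be preparing to become carbon dioxide. The forecaster concluded that N4-C3 would be further along than C8-N4, judged by the share of change in bond order.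

Bond orders (Wiberg, IAO basis) and IAO charges are ours, at B3LYP-D3(BJ)/def2-SVP on the geometries of the RGD1 data set. The saddle point and the energies are that set's own: electronic energies at B3LYP-D3/TZVP in the gas phase, each side as the set optimised it, each molecule on its own. The set assigned the saddle point to this reaction with a trained classifier, and it reports no path followed from it at a DFT level.

Now we look at the saddle point itself, and we ask how long the three bonds are. The optimised structure has C8-N4 at 2.19 Å and C8-O7 at 2.11 Å and N4-C3 at 1.50 Å at the transition state. On the new bond to nitrogen: the forecast of 2.05 Å for C8-N4 was 0.14 Å too short, which counts as a hit. The forecast of 1.85 Å for N4-C3 was 0.35 Å too long.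

How far has each bond come in bond order? For the methyl group's two contacts we have C8-N4 with a bond order of 0.39 and C8-O7 with a bond order of 0.41. Between the two breaking bonds, the bond order of N4-C3 at the transition state, 0.84, is larger than that of C8-O7, 0.41. In shares of the change, C8-O7 stands at 57% of its change in bond order at the transition state, and C8-N4 stands at 38% of its change in bond order. For the remaining bond, N4-C3 stands at 27% of its change in bond order. The calculation ranks the methyl carbon's two bonds: at the transition state, C8-N4 is less advanced than C8-O7. The two breaking bonds are ranked as well: at the transition state, N4-C3 is less advanced than C8-O7. As to the pair that involves N4, the blind forecast that N4-C3 would be further along than C8-N4 at the transition state has the numbers leaning against it: they put C8-N4 ahead, though not by enough on every measure for a firm call. On where the saddle point lies between the two sides, this is a central transition state.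

How high is it, then? The data set's energies give a barrier of 69.6 kcal/mol above the reactant. Set against that number, the blind forecast of 63.0 kcal/mol for the barrier was 6.6 kcal/mol too low. The two sides compare with a reaction energy of -0.6 kcal/mol. The way back has a 70.2 kcal/mol reverse barrier above the separate products.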